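Look at `[H]/[N:1]=[NH+:9]\[C:7](N)=[CH:8]/[CH2-:5]` and put yourself in the forecaster's place. The forecaster thought first of charges: a carbanionic C5 at one end of the chain should be drawn toward N1 at the other end. The positive charge is drawn on N9, next to N1. The forecaster reasoned that N9 and the amino group on C7 would make N1 a willing partner for attack, though it was probably mistaken about the amino group, a π donor that adds electron density to the chain. It reasoned that the two ends, lying in one conjugated chain of five atoms, would come together with little resistance.

What has to happen on the drawing? One new bond: C5-N1 forms, and a ring of five atoms closes, giving `N[C:7]1=[CH:8][CH2:5][NH:1][NH:9]1`. In that product the formal charges are gone. C5-C8 stays a single bond as drawn, and N9-N1 drops to a single bond.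

What would the closure cost? The forecaster expected the price to be the loss of delocalization at C5, the reshaping of C5 and N1 as they rehybridize, and a twist of the chain. The forecaster judged these costs to be small, so it expected a low barrier. It also reasoned that cancelling the charges should release much energy, and that the transition state should therefore look like the reactant. From that the forecaster expected a long distance between the two ends at the saddle point and an early position on the path.

Now to the calculation, geometry before energy. On the course of the reaction, the path has a single stage. The saddle point carries a single imaginary frequency of 421i cm-1. How wide is the gap there? The calculation gives a C5-N1 distance of 2.32 Å at the transition state, and at the finish it gives a C5-N1 distance of 1.48 Å at the product end of the path.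

You will want to know how much bonding that gap already holds. A word on terms: by bond order is meant the Wiberg bond order in the IAO basis, by charge the IAO charge, at B3LYP-D3(BJ)/def2-SVP. The calculation gives C5-N1 with a bond order of 0.46 at the transition state, and C5-N1 stands at 37% of its change in bond order. Along the chain it finds C5-C8 with a bond order of 1.45, C7-C8 with a bond order of 1.39 and N9-N1 with a bond order of 1.21.

And the charges that started the forecaster's thinking? The calculation gives C5 with a charge of -0.33 e at the reactant end of the path and N1 with a charge of -0.49 e. At the saddle point it gives C5 with a charge of -0.27 e at the transition state and N1 with a charge of -0.45 e.

Now the energies, and a convention for them: what follows is electronic energy at ωB97M-V/def2-TZVP on geometries from B3LYP-D3(BJ)/def2-SVP in the gas phase wherever nothing else is named, with each barrier counted from the minimum at the reactant end of the path. How high is the climb? The calculation gives a barrier of 15.0 kcal/mol in electronic energy above the minimum at the reactant end of the path at ωB97M-V/def2-TZVP//B3LYP-D3(BJ)/def2-SVP in the gas phase. For the whole step it gives a reaction energy of -32.1 kcal/mol in electronic energy between the minima at the two ends of the path at ωB97M-V/def2-TZVP//B3LYP-D3(BJ)/def2-SVP in the gas phase.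

That leaves the verdicts, one by one. On the gap between the two ends: the blind forecast of 2.25 Å for C5-N1 at the transition state came out 0.07 Å too short, which counts as a hit. On where the saddle point lies: the blind forecast that the transition state would be early holds: the transition state is early. On the height: the blind forecast of 7.0 kcal/mol for the barrier in electronic energy above the minimum at the reactant end of the path at ωB97M-V/def2-TZVP//B3LYP-D3(BJ)/def2-SVP in the gas phase came out 8.0 kcal/mol too low.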